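The forecaster had the drawn structures and the list of changing bonds in hand, and it saw no number from the calculation. The reaction as drawn is `C[CH:3]=[CH2:9].[H]/N=[CH:5]/C(C)=C\N>>[H]/N=[C:5](\C(C)=C/N)[CH:3](C)[CH3:9]`. Partner A is `[H]/N=[CH:5]/C(C)=C\N`, which bears H5 and C5, and partner B is `[CH2:9]=[CH:3]C`, which bears C3 and C9. In partner A, C5 is doubly bonded to a nitrogen that bears a hydrogen. C5 also carries H5 and is joined to an alkene carbon with a methyl group, and the other carbon of that alkene bears an amino group. In partner B, C3 carries the methyl group and C9 is the methylene end. C9-H5 forms and C3-C5 forms, C5-H5 breaks, and C3-C9 drops to a single bond. The reacting atoms C3, C5, C9 and H5 make a ring of four atoms at the transition state.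

The forecaster reasoned that the step would be a concerted four-center addition of C5-H5 across C3-C9. The forecaster thought that orbital overlap at the saddle point would be poor. The forecaster argued that bond breaking would run ahead of stabilization, and that this would make the step costly. Whatever character builds at C3 should be stabilized by the methyl group there. Charge developing at C5 should spread into the conjugated substituent, and this should soften the barrier somewhat. The forecaster judged that the barrier should lie under those of unactivated four-center hydrogen additions and over those of pericyclic steps. The forecaster expected C3-C5 to be long and partially formed at the saddle point. H5 should be in flight between C5 and C9 at that point. The forecaster concluded that formed and broken bonds would balance and that the transition state would be central.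

Now to the calculation: energies are given in electronic energy at ωB97M-V/def2-TZVP//B3LYP-D3(BJ)/def2-SVP in the gas phase, unless something else is named, and a barrier is counted from the separated molecules. The cost of reaching the saddle-point geometry begins with 58.5 kcal/mol of electronic energy to distort partner A into its transition-state shape at B3LYP-D3(BJ)/def2-SVP in the gas phase. Beside it stands 15.5 kcal/mol of electronic energy to distort partner B into its transition-state shape at B3LYP-D3(BJ)/def2-SVP in the gas phase. The calculation also finds an electronic interaction energy of -5.4 kcal/mol between the two distorted partners at the transition state at B3LYP-D3(BJ)/def2-SVP in the gas phase. The 58.5 kcal/mol of electronic energy to distort partner A, the 15.5 kcal/mol of electronic energy to distort partner B and the electronic interaction energy of -5.4 kcal/mol between them add up to the barrier of 68.6 kcal/mol in electronic energy above the separated molecules at B3LYP-D3(BJ)/def2-SVP in the gas phase. For the step itself the calculation yields a barrier in electronic energy above the separated molecules at ωB97M-V/def2-TZVP//B3LYP-D3(BJ)/def2-SVP in the gas phase that comes to 72.3 kcal/mol. The blind forecast of 58.0 kcal/mol for the barrier in electronic energy above the separated molecules at ωB97M-V/def2-TZVP//B3LYP-D3(BJ)/def2-SVP in the gas phase lies 14.3 kcal/mol under the calculated value.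

The geometry comes next, starting with the bond that H5 is moving into. The optimised structure has a C9-H5 distance of 1.71 Å at the transition state, set against a C9-H5 distance of 1.10 Å at the product end of the path. The blind forecast of 1.45 Å for C9-H5 at the transition state is 0.26 Å shorter than the calculated value. The new carbon-carbon bond shows a C3-C5 distance of 1.72 Å, set against a C3-C5 distance of 1.53 Å at the product end of the path. The blind forecast of 2.15 Å for C3-C5 at the transition state is 0.43 Å longer than the calculated value. The bond that breaks has a C5-H5 distance of 1.21 Å, beside a C5-H5 distance of 1.11 Å at the reactant end of the path. The motion across the saddle point appears as a single imaginary frequency of 994i cm-1. C9-H5 makes up 73% of the stretching of the three forming and breaking bonds in the imaginary mode.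

How far has each bond come at the saddle point? Bond orders are Wiberg bond orders in the IAO basis and charges are IAO charges, at B3LYP-D3(BJ)/def2-SVP. C3-C5 has covered 73% of the way to its product bond order at the transition state. C9-H5 has covered 22% of the way to its product bond order, and C5-H5 has covered 26% of the way to its product bond order. On average the three forming and breaking bonds stand at 41% of their change in bond order. The calculation assigns the three bonds a synchronicity of 0.60 at the transition state. Along the path the bonds change in one stage, and along the path C3-C5 changes before C9-H5. The blind forecast that the transition state would be central holds: the transition state is central.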